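Student: Which bonds change when this ring gives off dihydrogen, and how far does its barrier depend on the way it is calculated?

Tutor: Start with the groups at the reacting atoms, which the drawing shows: `C[C:9]1=[CH:5][CH2:8][C:1](c2ccccc2Cl)=[CH:10][CH2:3]1>>C[c:9]1[cH:5][cH:8][c:1](-c2ccccc2Cl)[cH:10][cH:3]1.[H][H]`. The step drawn here, read from left to right, is a loss of dihydrogen from a cyclohexa-1,4-diene to an arene. The reactant is a six-membered carbon ring with two methylene carbons, C8 and C3. C8 has C1 on one side, and C1 bears a chlorophenyl group, with its chlorine on the carbon next to the link between the two rings. On the other side of C8 stands C5, which bears one hydrogen. C3 has C9 on one side, and C9 bears the methyl group. On the other side of C3 stands C10, which bears one hydrogen. The ring double bonds are C5-C9 and C10-C1. The step takes one hydrogen from each methylene carbon: the H8-C8 bond breaks, the C3-H3 bond breaks, and the new bond H8-H3 forms in the dihydrogen that leaves. What is new in the product is the benzene ring, in which C8 and C3 each bear one hydrogen.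

On geometries from B3LYP-D3(BJ)/def2-SVP throughout: electronic energies in the gas phase, with barriers from the reactant at its lowest located minimum. +0.6 kcal/mol: by so much this step's barrier moves from B3LYP-D3(BJ)/def2-SVP, 46.3 kcal/mol, to B3LYP-D3(BJ)/def2-TZVP, 46.9 kcal/mol. Over 100 steps of the class, computed alike, that change has a median of +0.4 kcal/mol; its middle eight tenths run from +0.2 kcal/mol to +0.6 kcal/mol: this step lies at the upper edge of that span. What carries over to a next step computed alike is the barrier at B3LYP-D3(BJ)/def2-SVP plus the class's median, with an allowance of 0.2 kcal/mol, as an estimate of the barrier at B3LYP-D3(BJ)/def2-TZVP: eight of ten or more of the counted steps lay inside. If nothing is added, this step's barrier at B3LYP-D3(BJ)/def2-SVP is 0.6 kcal/mol off the one at B3LYP-D3(BJ)/def2-TZVP; adding the median gives 46.7 kcal/mol and leaves 0.2 kcal/mol: within the allowance. The 100 steps counted include this step.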